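`CC[C:7]#[N+:2][O-:6].FC(F)(F)[C:3]#[CH:1]`

Five atoms make up the ring of the reacting atoms at the saddle point, C7, N2 and O6 of the one molecule and C1 and C3 of the other, in the reaction `CC[C:7]#[N+:2][O-:6].FC(F)(F)[C:3]#[CH:1]>>CC[c:7]1[n:2][o:6][c:3](C(F)(F)F)[cH:1]1`. As drawn, from left to right, this step is a 1,3-dipolar cycloaddition of a nitrile oxide to an alkyne. In the one molecule an ethyl group stands on C7, C7 is triple-bonded to the positively charged N2, and N2 carries the negatively charged O6. In the other molecule C3 bears the trifluoromethyl group and C1 bears a hydrogen atom, with a triple bond between these two carbon atoms. Two bonds form, C7-C1 and O6-C3. The product is a ring of five atoms that carries the ethyl group on C7 and the trifluoromethyl group on C3.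

The saddle point and the minima on both sides were optimised at B3LYP-D3(BJ)/def2-SVP, the geometry's own level, and each of the other levels is a single point on those geometries. What does each of these levels do to the barrier of the geometry's own level? How high is the barrier at each level, and what separates the two sides of the reaction in energy? Unless something else is named, barriers are counted from the separated molecules and given in electronic energy, in the gas phase, at B3LYP-D3(BJ)/def2-SVP.

The other four levels come in an order that their names set: B3LYP/6-31G(d), M06-2X/6-31G(d), ωB97X-D/def2-SVP, ωB97X-D/def2-TZVP. For the saddle point of this step, going from B3LYP-D3(BJ)/def2-SVP to B3LYP/6-31G(d)//B3LYP-D3(BJ)/def2-SVP, in electronic energy in the gas phase, raises the barrier, counted from the separated molecules, by 3.8 kcal/mol. Next, going from B3LYP-D3(BJ)/def2-SVP to M06-2X/6-31G(d)//B3LYP-D3(BJ)/def2-SVP, in electronic energy in the gas phase, raises the barrier, counted from the separated molecules, by 3.1 kcal/mol. On the same structures, going from B3LYP-D3(BJ)/def2-SVP to ωB97X-D/def2-SVP//B3LYP-D3(BJ)/def2-SVP, in electronic energy in the gas phase, raises the barrier, counted from the separated molecules, by 3.5 kcal/mol. For the remaining single point, going from B3LYP-D3(BJ)/def2-SVP to ωB97X-D/def2-TZVP//B3LYP-D3(BJ)/def2-SVP, in electronic energy in the gas phase, raises the barrier, counted from the separated molecules, by 6.3 kcal/mol.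

The barriers themselves come in the same order of levels, headed by the geometry's own. Keeping the structures of the saddle point and of the minima on both sides as B3LYP-D3(BJ)/def2-SVP gave them, the barrier in electronic energy above the separated molecules in the gas phase is 8.5 kcal/mol at B3LYP-D3(BJ)/def2-SVP, 12.3 kcal/mol at B3LYP/6-31G(d), 11.6 kcal/mol at M06-2X/6-31G(d), 12.0 kcal/mol at ωB97X-D/def2-SVP and 14.8 kcal/mol at ωB97X-D/def2-TZVP.

Now the two ends of the path. For the two sides of the reaction, the calculation finds a reaction energy that comes to -83.6 kcal/mol between the separate, relaxed molecules of the two sides, in electronic energy at B3LYP-D3(BJ)/def2-SVP in the gas phase. Next stands a reaction energy that comes to -82.1 kcal/mol between the separate, relaxed molecules of the two sides, in electronic energy at B3LYP/6-31G(d)//B3LYP-D3(BJ)/def2-SVP in the gas phase. The following single point yields a reaction energy that comes to -90.3 kcal/mol between the separate, relaxed molecules of the two sides, in electronic energy at M06-2X/6-31G(d)//B3LYP-D3(BJ)/def2-SVP in the gas phase. The remaining pair of single points gives a reaction energy that comes to -89.4 kcal/mol between the separate, relaxed molecules of the two sides, in electronic energy at ωB97X-D/def2-SVP//B3LYP-D3(BJ)/def2-SVP in the gas phase, and then a reaction energy that comes to -83.9 kcal/mol between the separate, relaxed molecules of the two sides, in electronic energy at ωB97X-D/def2-TZVP//B3LYP-D3(BJ)/def2-SVP in the gas phase.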